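I start with the drawing: `c1(-c2ccccc2)nc2c(ccc(c2)N(C(C)(C#C)C)[C:5]([O:3][C:9]([CH3:7])(C)C)=[O:4])nc1C>>[C:5](=[O:3])([OH:4])N(C(C)(C)C#C)c1cc2c(cc1)nc(C)c(-c1ccccc1)n2.C[C:9](=[CH2:7])C`. The forecaster thought of the tertiary centre C9 on seeing it. In kind, the step is a loss of isobutene from a tert-butyl carbamate. I read the changes off the drawing. O4-H7 forms. O3-C9 breaks. C7-H7 breaks. C5-O4 turns into a single bond. C5-O3 becomes a double bond. C9-C7 rises to a double bond. C5 is bonded to the nitrogen, and that nitrogen also bears the aryl ring.

I take the forecaster's reasoning in turn. The forecaster reasoned that three carbon substituents should stabilise positive charge at C9. It reasoned that O3-C9 should stretch ahead of the hydrogen transfer. The forecaster pictured a transition state like a tert-butyl cation paired with a carbamate anion. It pictured that cation handing a proton to the carbonyl oxygen O4. The forecaster concluded that this ion-pair character should mean a long O3-C9 distance. That distance would go beyond what a primary or secondary ester should show.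

Next comes the height. The forecaster argued that the nitrogen should donate into the carbonyl group. That donation would make O4 a better proton acceptor and should lower the barrier somewhat. The forecaster thought that the aryl ring would compete for the lone pair. The forecaster reasoned that charge separation would find no support in the gas phase, and it judged that this should push the electronic barrier up.

Last comes the hydrogen. The forecaster pictured H7 in flight between C7 and O4. It expected O4-H7 to be substantially formed at the transition state.

Now I turn to the calculation. OrbMol v2 (a neural network potential) supplied coordinates and energies. The potential was trained to match ωB97M-V with def2-TZVPD. A small network taught on like steps at the potential's target DFT level adjusted the electronic energies and left the geometries unchanged. Barriers count from the starting minimum, in gas-phase electronic energy.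

I begin with the energies. This step carries a 13.6 kcal/mol reaction energy, between the minima at either end, where the products remain together as one complex. The climb comes out as a barrier of 42.9 kcal/mol. The blind forecast of 38.0 kcal/mol for the barrier turned out 4.9 kcal/mol too low. The path was followed from a single initial conformer.

I move on to the bonds. The Wiberg bond orders come from GFN2-xTB. The three drawn changes come to a bond order of 0.31 for O4-H7 at the saddle point, a bond order of 0.23 for O3-C9 and a bond order of 0.52 for C7-H7. Around them I find a bond order of 1.32 for C5-O4, a bond order of 1.42 for C5-O3 and a bond order of 1.37 for C9-C7.

Now the lengths, one at a time. I note O3-C9 of length 1.46 Å in the path's first minimum and C7-H7 measuring 1.09 Å at the path's start. Against those I set O4-H7 measuring 0.98 Å at the product end of the path. The carbon-oxygen bond that breaks comes next, with an O3-C9 separation of 2.14 Å in the transition structure. The forecast of 2.35 Å for O3-C9 was 0.21 Å too long. The computation returns C7-H7 of length 1.27 Å in the transition structure. The last bond I want is the one that forms, with O4-H7 of length 1.36 Å at the saddle point. The guess of 1.30 Å for O4-H7 was 0.06 Å too short. Zero-point energy is missing from the electronic energies, and a hydrogen moves in this step.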